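Bonds to make and break in `C[N:9]([SiH3:2])[C:1](C1CC1)=[O:5]>>C/[N:9]=[C:1](\C1CC1)[O:5][SiH3:2]`: Si2-O5 is new on the product side, and Si2-N9 is gone. The step drawn here, read from left to right, is a 1,3-shift of a silyl group from nitrogen to oxygen. The reactant is an amide with silicon on its nitrogen. N9 has three partners: a methyl group, the silyl group and the carbonyl carbon C1. C1 carries a double bond to O5 and a cyclopropyl group. Si2 holds three hydrogens. The product is a silyl imidate, with N9 down to two partners, the methyl group and C1. N9-C1 rises to a double bond, and C1-O5 drops to a single bond. The two sides are isomers, made of the same atoms, and neither has a formal charge drawn. Only the level of the energy changes: the geometries are those of B3LYP-D3(BJ)/def2-SVP; reaction energies are differences between the reactant and the product, each at its lowest located minimum; the comparison is of electronic energies in the gas phase. This step's reaction energy reads 5.4 kcal/mol at B3LYP/def2-SVP and 6.3 kcal/mol at B3LYP-D3(BJ)/def2-SVP, a shift of +0.9 kcal/mol. In this class, with 198 steps counted, shifts run from +1.0 kcal/mol to +3.6 kcal/mol in eight cases of ten, with a median of +1.9 kcal/mol; among those counted, this step lies under that span. As to a further step of the class, add 1.9 kcal/mol to the value at B3LYP/def2-SVP, and the result estimates its reaction energy at B3LYP-D3(BJ)/def2-SVP, allowing 1.7 kcal/mol, that span's farthest reach from its median; that margin is on the change of level alone. Worked on this step, 5.4 kcal/mol plus 1.9 kcal/mol makes 7.3 kcal/mol, against 6.3 kcal/mol at B3LYP-D3(BJ)/def2-SVP, 1.0 kcal/mol away, inside the margin; a step beyond the span's end nearer the median can still lie inside the margin, which is the span's longer side.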